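What can be read off the drawings before any number is asked for? The first molecule is `C[C:4](C)=[NH:6]`: its carbon C4 bears two methyl groups and is double bonded to N6, which carries one hydrogen. The second is `[H]/[N:8]=[C:7](/C)N`: its carbon C7 bears one methyl group and one amino group and is double bonded to N8, which also carries one hydrogen. The product `C[C:4]1(C)[NH:6][C:7](C)(N)[NH:8]1` is a ring of four atoms, two carbons and two nitrogens in alternation. To make it, C7-N6 forms and N8-C4 forms, while C4-N6 drops to a single bond and C7-N8 drops to a single bond. No hydrogen changes its place.

What would one expect from this alone? The forecaster reasoned that joining two double bonds across so small a ring is orbitally disfavoured, so the barrier should be steep. It reasoned that the amino group on C7 should make N8 the attacking atom and C4 its target, so N8-C4 should change before C7-N6. The forecaster pictured a single saddle point, yet it expected a path in two recognisable stages, the attack and then the closure. It thought that the transition state should be late, since the heavy atoms of such a ring would have to be almost in place.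

Now the checks, and each needs its terms fixed. For the energies, energies are given in electronic energy at B3LYP-D3(BJ)/def2-SVP in the gas phase, unless something else is named, and a barrier is counted from the complex of the two partners. For the bonds, the bond orders are of Wiberg's kind, in the IAO basis and the charges are IAO charges.

How high is the top of the path? The calculation finds a 53.6 kcal/mol barrier in electronic energy above the complex of the two partners at B3LYP-D3(BJ)/def2-SVP in the gas phase. Does a second level tell something else? On the same geometry it comes out as a 52.4 kcal/mol barrier in electronic energy above the complex of the two partners at ωB97M-V/def2-TZVP//B3LYP-D3(BJ)/def2-SVP in the gas phase. On the height, then, the blind forecast of 40.0 kcal/mol for the barrier in electronic energy above the complex of the two partners at B3LYP-D3(BJ)/def2-SVP in the gas phase lies 13.6 kcal/mol under the calculated value.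

Where on the path does this top lie? Computed, the transition state comes at 44% of the stretch of the path in which the bonds change. The blind forecast that the transition state would be late does not hold: judged by how far the bond changes have come, the transition state is central.

What do the two new bonds look like just past the top? Both contacts across the ring are worth reading there: 48% into the stretch of the path in which the bonds change, the electronic energy at B3LYP-D3(BJ)/def2-SVP in the gas phase stands at 52.8 kcal/mol above the complex of the two partners; C7-N6 is 2.25 Å long (bond order 0.29), N8-C4 is 1.69 Å long (0.69).

Which of the two is further along at the saddle point itself? In the optimised structure, at the transition state, C7-N6 is less advanced than N8-C4. Is that enough to call a sequence for the whole path? The sequence: the blind forecast that N8-C4 would change before C7-N6 along the path has the numbers leaning in its favour: they put N8-C4 ahead, though not by enough on every measure for a firm call.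

And is there a pause between one bond change and the other? The forecast that the path would run in two stages does not hold: along the path the bonds change in one stage.

What remains is the product end, where the question is how the four ring atoms stand and what energy is left: 98% into the stretch of the path in which the bonds change, the electronic energy at B3LYP-D3(BJ)/def2-SVP in the gas phase stands at 18.8 kcal/mol above the complex of the two partners; C7-N6 is 1.68 Å long (bond order 0.85), N8-C4 is 1.47 Å long (0.96).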